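The structures as drawn are `Clc1ccc([N:1]=[N+:7]=[N-:9])cc1.N#CC[CH:3]=[CH2:6]>>N#CC[C@H:3]1[N:9]=[N:7][N:1](c2ccc(Cl)cc2)[CH2:6]1`. The para-chlorophenyl ring sits on N1 of the azide, N7 stands between N1 and N9, and N9 is the bare end of the chain. On the alkene, C6 is an unsubstituted methylene end and C3 bears the cyanomethyl group. Two bonds form, N1-C6 and N9-C3, and they close a five-membered ring.

The step drawn here, read from left to right, is a 1,3-dipolar cycloaddition of an azide to an alkene.

The forecaster reasoned that a cyano group one carbon removed from the double bond would exert only a mild pull. It judged that the chloro substituent would withdraw only weakly through the aryl ring. The forecaster concluded that the alkene would react sluggishly with the aryl azide, since neither group would provide strong activation. The forecaster reasoned that trading the carbon-carbon pi bond and the cumulated azide pi system for two sigma bonds would release energy. It judged that a non-aromatic ring would bring no extra stabilization to that driving force.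

Turning to the calculation, the level is ωB97M-V/def2-TZVP//B3LYP-D3(BJ)/def2-SVP in the gas phase, the energies are given in electronic energy and a barrier is counted from the separated molecules, unless something else is named. The step faces a barrier of 17.9 kcal/mol in electronic energy above the separated molecules at ωB97M-V/def2-TZVP//B3LYP-D3(BJ)/def2-SVP in the gas phase. The blind forecast of 23.0 kcal/mol for the barrier in electronic energy above the separated molecules at ωB97M-V/def2-TZVP//B3LYP-D3(BJ)/def2-SVP in the gas phase came out 5.1 kcal/mol too high.

That figure is one of several for this saddle point. With zero-point energy included, the saddle point stands at a barrier of 19.1 kcal/mol in electronic energy with zero-point energy above the separated molecules at ωB97M-V/def2-TZVP//B3LYP-D3(BJ)/def2-SVP in the gas phase. Enthalpy brings a barrier of 18.5 kcal/mol in enthalpy above the separated molecules at ωB97M-V/def2-TZVP//B3LYP-D3(BJ)/def2-SVP in the gas phase. Free energy comes next, with a barrier of 31.8 kcal/mol in free energy (harmonic, 1 atm) above the separated molecules at ωB97M-V/def2-TZVP//B3LYP-D3(BJ)/def2-SVP in the gas phase. The treatment of low modes after Grimme places each vibration's entropy between that of a harmonic oscillator and that of a free rotor, closer to the rotor the softer the vibration, while zero-point energy and enthalpy stay harmonic. That treatment brings a barrier of 32.9 kcal/mol in free energy (low modes after Grimme, 1 atm) above the separated molecules at ωB97M-V/def2-TZVP//B3LYP-D3(BJ)/def2-SVP in the gas phase. The change of standard state brings a barrier of 29.9 kcal/mol in free energy (harmonic, 1 M) above the separated molecules at ωB97M-V/def2-TZVP//B3LYP-D3(BJ)/def2-SVP in the gas phase. With both the low-mode treatment and that standard state, the calculation arrives at a barrier of 31.0 kcal/mol in free energy (low modes after Grimme, 1 M) above the separated molecules at ωB97M-V/def2-TZVP//B3LYP-D3(BJ)/def2-SVP in the gas phase.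

The count can also start from the complex that the two partners form. From that zero, the saddle point stands at a barrier of 23.5 kcal/mol in electronic energy above the complex of the two partners at ωB97M-V/def2-TZVP//B3LYP-D3(BJ)/def2-SVP in the gas phase. The free-energy counterpart is a barrier of 25.5 kcal/mol in free energy (low modes after Grimme, 1 M) above the complex of the two partners at ωB97M-V/def2-TZVP//B3LYP-D3(BJ)/def2-SVP in the gas phase. Counted from the complex of the two partners the barrier in electronic energy at B3LYP-D3(BJ)/def2-SVP in the gas phase is 7.6 kcal/mol higher than counted from the separated molecules. One caution: in a basis of this size each partner borrows the other's basis functions once the two are close, which lowers the complex and the transition state by a few kcal/mol against the separated molecules (basis-set superposition).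

The step ends with a -31.3 kcal/mol reaction energy in electronic energy between the separate, relaxed molecules of the two sides at ωB97M-V/def2-TZVP//B3LYP-D3(BJ)/def2-SVP in the gas phase. The blind forecast of -26.0 kcal/mol for the reaction energy in electronic energy between the separate, relaxed molecules of the two sides at ωB97M-V/def2-TZVP//B3LYP-D3(BJ)/def2-SVP in the gas phase came out 5.3 kcal/mol too high. The path shows a -25.4 kcal/mol reaction energy in electronic energy between the minima at the two ends of the path at ωB97M-V/def2-TZVP//B3LYP-D3(BJ)/def2-SVP in the gas phase. The path also shows a -21.1 kcal/mol reaction energy in electronic energy between the minima at the two ends of the path at B3LYP-D3(BJ)/def2-SVP in the gas phase.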